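As drawn in `C[C:7]#[N+:4][C-:8](CC#N)[CH:1]=[CH2:2]>>C[C:7]1=[N:4][C:8](CC#N)=[CH:1][CH2:2]1`, C7 carries a methyl group, and C8 carries both a cyanomethyl group and a vinyl group whose atoms are C1 and C2. The step drawn here, read from left to right, is a 1,5-electrocyclisation of a C-vinyl nitrile ylide. The reactant `[CH2:2]=[CH:1][C-:8](CC#N)[N+:4]#[C:7]C` is an open chain of five labelled atoms, in the order C7, N4, C8, C1, C2. C7 and N4 are joined by a triple bond, and N4 bears the formal positive charge. C8 is joined to N4 by a single bond and bears the formal negative charge. C1 bears one hydrogen and is joined to C2 by a double bond; C2 is the methylene end of the chain, with two hydrogens. The cyano group stands one methylene away from C8, and neither its atoms nor those of the methyl group on C7 carry a label: none of their bonds is among those that change. The two ends of the chain, C7 and C2, are the atoms that become bonded. C7-C2 forms, and no bond breaks. The remaining changes are changes of bond order along the chain. C7-N4 drops from a triple to a double bond, C1-C2 drops to a single bond, and C8-C1 rises to a double bond. C8-N4 is drawn as a single bond on both sides. The product `C[C:7]1=[N:4][C:8](CC#N)=[CH:1][CH2:2]1` has a five-membered ring with N4 as its one nitrogen atom and no formal charges; C2 is now a ring methylene. Counted from the reactant at its lowest located minimum: electronic energies, gas phase, geometries from B3LYP-D3(BJ)/def2-SVP throughout. At B3LYP-D3(BJ)/def2-SVP this step's barrier is 13.1 kcal/mol, at ωB97M-V/def2-TZVP 9.8 kcal/mol: a move by -3.3 kcal/mol. The class's own record, 66 steps computed alike: a median move of -2.7 kcal/mol, eight of ten from -3.4 kcal/mol to -2.2 kcal/mol: this step lies inside that span. Add the class's median to a barrier at B3LYP-D3(BJ)/def2-SVP: in eight of ten or more of these steps the sum lay within 0.7 kcal/mol of the barrier at ωB97M-V/def2-TZVP; on a next step of the class allow for as much. This step's own sum, 10.4 kcal/mol, misses its barrier at ωB97M-V/def2-TZVP by 0.6 kcal/mol: within the allowance; with nothing added the two barriers lie 3.3 kcal/mol apart; this step is itself among the 66 steps counted.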